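Which bonds change in `C[C:5]1=[CH:2][C@@H:1]2[C:3](=O)[O:10][C@H:9]1[C:11](C(F)(F)F)=[C:8]2C>>C[c:5]1[cH:2][cH:1][c:8](C)[c:11](C(F)(F)F)[cH:9]1.O=[C:3]=[O:10]`, and how high is the barrier of that change?

Start with the reacting atoms as drawn. C1 and C9 are the two bridgeheads, and each carries one hydrogen. C1 is bonded to the carbonyl carbon C3, to C2 and to C8; C9 is bonded to the ester oxygen O10, to C5 and to C11. Next to C9, C5 bears a methyl group and C11 bears the trifluoromethyl group. Next to C1, C8 bears the second methyl group and C2 bears a hydrogen. C3 and O10 make up the ester bridge, with C3 also carrying the carbonyl oxygen, and the other two bridges are the double bonds C2-C5 and C8-C11.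

The step drawn here, read from left to right, is a retro-Diels-Alder loss of carbon dioxide from the bicyclic adduct of a 2-pyrone and an alkyne.

Two bonds break: C1-C3 and C9-O10. This removes the ester bridge from the bicyclic adduct, and its atoms leave as carbon dioxide. O10-C3 rises to a double bond, and C3 now bears two doubly bonded oxygens and nothing else. The carbons C1, C2, C5, C9, C11 and C8 were joined in a six-membered ring in the adduct, and what is new is that this ring is now a benzene ring. C1-C2, C1-C8, C5-C9 and C9-C11 gain double-bond character, and C2-C5 and C8-C11 become bonds of that benzene ring. C1 and C9 now bear one hydrogen and two ring neighbours each.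

Barriers from the reactant at its lowest located minimum, in electronic energy, in the gas phase, on geometries optimised at B3LYP-D3(BJ)/def2-SVP. The barrier of this step: 16.3 kcal/mol at B3LYP-D3(BJ)/def2-SVP; 20.5 kcal/mol at ωB97M-V/def2-TZVP; the move, +4.2 kcal/mol. For that change the class's median is +4.8 kcal/mol over 357 steps computed alike; eight of ten lie between +4.3 kcal/mol and +5.3 kcal/mol; this step lies under the lower end of that span. Take the barrier at B3LYP-D3(BJ)/def2-SVP of a next step computed alike and add the median of its class; the barrier at ωB97M-V/def2-TZVP should lie within 0.5 kcal/mol of that: the sum lay that near in eight of ten or more of the steps counted. On this step itself the barrier at B3LYP-D3(BJ)/def2-SVP lies 4.2 kcal/mol from the one at ωB97M-V/def2-TZVP; the median added brings it to 21.1 kcal/mol, 0.6 kcal/mol away: outside the allowance. This step is one of the 357 steps counted.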